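In `O=C1CC[N+:4](=[CH2:1])[N-:6]1.COB(OC)[C:5]#[CH:3]>>COB(OC)[C:5]1=[CH:3][N:6]2C(=O)CC[N:4]2[CH2:1]1`, the bonds that have to be made are C1-C5 and N6-C3. As drawn, from left to right, this step is a 1,3-dipolar cycloaddition of an azomethine imine to an alkyne. The left-hand molecule, `[CH2:1]=[N+:4]1CCC(=O)[N-:6]1`, is a five-membered ring of two nitrogens, a carbonyl carbon and two methylene carbons. N4 carries the positive formal charge and a double bond to C1, a methylene carbon outside the ring. N6 carries the negative formal charge and is bonded to N4 and to the carbonyl carbon. The other molecule, `[CH:3]#[C:5]B(OC)OC`, is a terminal alkyne: C3 bears a hydrogen, and C5 bears a boron atom with two methoxy groups. The product, `COB(OC)[C:5]1=[CH:3][N:6]2C(=O)CC[N:4]2[CH2:1]1`, is a neutral bicycle with no formal charge on N4 or N6. C1-N4 drops to a single bond, and C5-C3, a triple bond in the alkyne, is a double bond here. The second five-membered ring runs through C1, C5, C3, N6 and N4, and it shares the nitrogen-nitrogen bond with the original ring. In the product, C1 is a ring methylene carbon, C3 bears its hydrogen, and N6 is bonded to the carbonyl carbon, to N4 and to C3. A reaction energy is the difference between the separate, relaxed molecules of the two sides; both levels are run on one set of geometries, from B3LYP-D3(BJ)/def2-SVP; the energies are electronic, in the gas phase. For this step the calculation gives a reaction energy of -58.9 kcal/mol at B3LYP-D3(BJ)/def2-SVP and of -56.3 kcal/mol at ωB97M-V/def2-TZVP; the shift is +2.6 kcal/mol. For this class (137 counted steps), the median shift is +1.7 kcal/mol, with eight of ten between +0.7 kcal/mol and +2.8 kcal/mol; this step is among those counted and lies inside that span. For a further step of this class, add 1.7 kcal/mol to its reaction energy at B3LYP-D3(BJ)/def2-SVP to estimate the one at ωB97M-V/def2-TZVP; 1.1 kcal/mol is the margin, that span's farthest reach from its median; it is the shift's spread that the margin measures: how near either level comes to the true value is another matter. Worked on this step, -58.9 kcal/mol plus 1.7 kcal/mol makes -57.2 kcal/mol; the calculation at ωB97M-V/def2-TZVP has -56.3 kcal/mol; the difference, 0.9 kcal/mol, is inside the margin.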